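In `C[C:9]#[N+:7][O-:6].CO[C@@H](C)[CH:1]=[O:4]>>CO[C@@H](C)[C@@H:1]1[O:6][N:7]=[C:9](C)[O:4]1`, a methyl group sits on C9 of the molecule on the left, and C1 of the molecule on the right carries a hydrogen and a neighbouring stereogenic carbon with a methoxy group, a methyl group and a hydrogen on it. The step drawn here, read from left to right, is a 1,3-dipolar cycloaddition of a nitrile oxide to a carbonyl group. The nitrile oxide `C[C:9]#[N+:7][O-:6]` is a chain of C9, N7 and O6: C9 is triply bonded to N7, N7 carries a formal positive charge, and O6, singly bonded to N7, carries a formal negative charge. The carbonyl partner `CO[C@@H](C)[CH:1]=[O:4]` is an aldehyde, with C1 doubly bonded to O4. The product `CO[C@@H](C)[C@@H:1]1[O:6][N:7]=[C:9](C)[O:4]1` is a neutral molecule built on a ring of five atoms, in the sequence C1, O6, N7, C9, O4. Two bonds are new on the product side: C9-O4 joins the nitrile carbon to the carbonyl oxygen, and O6-C1 joins the oxide oxygen to the carbonyl carbon. No bond between labelled atoms is gone outright: C9-N7 drops to a double bond, and O4-C1 drops to a single bond. In the product, C1 is a new stereocentre, attached to two oxygens, a hydrogen and the methoxy-bearing carbon, and the drawing gives it one configuration. C9 has two ring neighbours, N7 and O4, and no hydrogen. Reaction energies are differences between the separate, relaxed molecules of the two sides; the energies are electronic, in the gas phase; one set of geometries, optimised at B3LYP-D3(BJ)/def2-SVP, serves both levels. This step's reaction energy reads -41.4 kcal/mol at M06-2X/def2-TZVP and -43.5 kcal/mol at ωB97M-V/def2-TZVP: a shift of -2.1 kcal/mol. Over 73 counted steps of this class, the same change of level shifts the reaction energy by -2.1 kcal/mol in the median, by -2.7 kcal/mol to -1.2 kcal/mol in eight of ten; this step is among those counted and lies inside that span. With a further step of this class in hand, take 2.1 kcal/mol off its reaction energy at M06-2X/def2-TZVP to estimate the one at ωB97M-V/def2-TZVP, allowing 0.9 kcal/mol (how far the span above reaches from its median); such a margin covers the move from one level to the other and says nothing of the error left at the second. Worked on this step, -41.4 kcal/mol less 2.1 kcal/mol makes -43.5 kcal/mol: the value at ωB97M-V/def2-TZVP, to the tenth.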